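`C=[C:4](/[C:6](O)=[CH:2]\N)[CH2:3][NH2:5]`

Read off the structures: C2 carries an amino group, C6 a hydroxyl group and C4 a methylene end by a double bond, while C3 is a methylene carrying N5, an amino nitrogen with two hydrogens, H5 among them. The step as drawn: `C=[C:4](/[C:6](O)=[CH:2]\N)[CH2:3][NH2:5]>>[NH:5]=[CH2:3].C=[C:4]=[C:6](O)[CH2:2]N`. The bonds that change in this step: a carbon-hydrogen bond forms, a carbon-carbon bond breaks, a hydrogen-nitrogen bond breaks, a carbon-carbon single bond becomes a double bond, a carbon-nitrogen single bond becomes a double bond and a carbon-carbon double bond becomes a single bond; the members of its class, steps that start from one molecule, drawn from two public data sets and recomputed here, share this pattern. The sorting looks at the changing bonds and at which of them share an atom, at nothing beyond in the molecule; the members hold up to 10 non-hydrogen atoms.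

The reactant `C=[C:4]([CH2:3][NH2:5])/[C:6](O)=[CH:2]\N` is a single open chain, with a double bond between C6 and C2 and a single bond from C6 to C4. Two bonds break: N5-H5 and C3-C4. One bond forms, C2-H5, which places H5 on the carbon that bears the amino group. C3-N5 rises to a double bond, C6-C4 rises to a double bond, and C6-C2 drops to a single bond. At the saddle point the reacting atoms H5, N5, C3, C4, C6 and C2 form a ring of six atoms. The step gives two molecules. One is `[CH2:3]=[NH:5]`, whose double bond joins C3 and N5. The other is `C=[C:4]=[C:6](O)[CH2:2]N`, in which C4 bears two double bonds, one to its methylene end and one to C6, and C2 is a saturated carbon with two hydrogens and the amino group.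

Barriers from the minimum at the reactant end of the path, in electronic energy, in the gas phase, on geometries optimised at B3LYP-D3(BJ)/def2-SVP. The barrier of this step: 61.3 kcal/mol at B3LYP/def2-SVP; 61.1 kcal/mol at B3LYP-D3(BJ)/def2-SVP; the move, -0.2 kcal/mol. Eight of ten of the 62 steps of its class computed alike show a move between -1.5 kcal/mol and -0.2 kcal/mol, with a median of -0.8 kcal/mol: this step lies at the upper edge of that span. For a next step computed alike expect the barrier at B3LYP-D3(BJ)/def2-SVP within 0.7 kcal/mol of its barrier at B3LYP/def2-SVP plus the class's median: in the class itself that held for eight of ten or more of the steps. With nothing added this step's barriers at B3LYP/def2-SVP and at B3LYP-D3(BJ)/def2-SVP lie 0.2 kcal/mol apart; the class's median added gives a sum of 60.5 kcal/mol, 0.6 kcal/mol away: within the allowance; on this step the median added makes the miss larger, not smaller. This step belongs to the 62 steps counted.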